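Look at the two reactants on the board, `C[C:9]1=[CH:1][O:7][C@@H:8]1OC(C)(C)C` and `C[C:9]1=[CH:1][O:7][C@H:8]1c1ccncc1`. Each is a four-membered ring with one oxygen, one double bond and a methyl group. What differs? Only the group on C8: tert-butoxy in one member, 4-pyridyl in the other. Now read the products, `C/[C:9]([CH:1]=[O:7])=[CH:8]\OC(C)(C)C` and `C/[C:9]([CH:1]=[O:7])=[CH:8]\c1ccncc1`. O7-C8 breaks, O7-C1 rises to a double bond, C9-C8 rises to a double bond, and C1-C9 drops to a single bond. You have changed a group on an atom that loses a bond.

What should a change there do to the barrier? Take the view of a forecaster who saw only the structures. The forecaster reasoned that C8 would take on partial positive character as O7-C8 stretched. The forecaster expected a tert-butoxy group to stabilize the transition state strongly by feeding a lone pair into C8. The forecaster thought that a 4-pyridyl group would also help, but that its electron-poor ring should donate far less. The forecaster judged that two oxygens on C8 would settle the reactant somewhat, but that the donation at the transition state should still dominate. The forecaster concluded that the tert-butoxy member would have the lower barrier, and it guessed a size for the gap.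

Now the energies. Barriers are counted from the reactant at its lowest located minimum; unless something else is named they are given in electronic energy, in the gas phase, at ωB97M-V/def2-TZVP//B3LYP-D3(BJ)/def2-SVP. The blind forecast that the tert-butoxy member would have the lower barrier holds: the barrier in electronic energy above the reactant at its lowest located minimum at ωB97M-V/def2-TZVP//B3LYP-D3(BJ)/def2-SVP in the gas phase for the tert-butoxy member, 14.2 kcal/mol, is lower than that for the 4-pyridyl member, 26.4 kcal/mol. As for the size of the gap, the blind forecast of 4.0 kcal/mol for the gap by which the tert-butoxy member would lie below the other, both barriers taken in electronic energy above the reactant at its lowest located minimum at ωB97M-V/def2-TZVP//B3LYP-D3(BJ)/def2-SVP in the gas phase, came out 8.2 kcal/mol too small. Go from the tert-butoxy group to the 4-pyridyl group on C8, and the barrier in electronic energy above the reactant at its lowest located minimum at ωB97M-V/def2-TZVP//B3LYP-D3(BJ)/def2-SVP in the gas phase of the 4-pyridyl member lies 12.2 kcal/mol above that of the tert-butoxy member. Put that beside a second pair of barriers, where the barrier in electronic energy above the reactant at its lowest located minimum at B3LYP-D3(BJ)/def2-SVP in the gas phase for the 4-pyridyl member, 21.9 kcal/mol, is higher than that for the tert-butoxy member, 11.3 kcal/mol.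

Where does each member end up? The reaction energy in electronic energy between the separate, relaxed molecules of the two sides at ωB97M-V/def2-TZVP//B3LYP-D3(BJ)/def2-SVP in the gas phase for the 4-pyridyl member, -26.0 kcal/mol, is higher than that for the tert-butoxy member, -27.3 kcal/mol.

Now look at each transition state. Which bond do you ask about first? Take the one that breaks. Bond orders are Wiberg bond orders in the IAO basis and charges are IAO charges, at B3LYP-D3(BJ)/def2-SVP. The share of its change in bond order that O7-C8 has made at the transition state of the tert-butoxy member, 52%, and that at the transition state of the 4-pyridyl member, 48%, are about the same, and the transition state is central in both members.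

Next comes C8, the atom that carries the changed group: the charge on C8 at the transition state of the tert-butoxy member, 0.26 e, is more positive than that at the transition state of the 4-pyridyl member, 0.06 e. And its partner across the breaking bond? The charge on O7 at the transition state of the tert-butoxy member, -0.49 e, is more negative than that at the transition state of the 4-pyridyl member, -0.42 e.

Does the barrier go along with the charge on O7 in this pair?

In this pair the lower barrier in electronic energy above the reactant at its lowest located minimum at ωB97M-V/def2-TZVP//B3LYP-D3(BJ)/def2-SVP in the gas phase goes with the more negative charge on O7 at the transition state.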